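What does this ring with three oxygens in a row come apart into, and what sits on its two carbons?

Look first at those two carbons in the drawing: `CO[C@@:8]1(C)[O:5][O:1][O:3][CH2:2]1>>[O:3]=[CH2:2].CO/[C:8](C)=[O+:5]/[O-:1]`. C8 carries a methoxy group and a methyl group, and C2 is a methylene end. As drawn, from left to right, this step is a cycloreversion of a primary ozonide to a carbonyl oxide and a carbonyl compound.

The reactant is a five-membered ring of two carbons and three oxygens, the oxygens forming an unbroken chain. Two bonds break: C8-C2 and O1-O3. No new bond joins a fresh pair of atoms. Instead, C8-O5 rises to a double bond, and O3-C2 rises to a double bond. One product is formaldehyde, made up of C2, its two hydrogens and O3. The other is the carbonyl oxide, in which C8 bears the methoxy and methyl groups, O5 has a formal positive charge and O1 a formal negative charge. C8 is drawn as a stereocentre in the reactant, and that centre is gone in the carbonyl oxide.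

The comparison is of electronic energies in the gas phase; each reaction energy is taken between the separate, relaxed molecules of the two sides; both levels are run on one set of geometries, from B3LYP-D3(BJ)/def2-SVP. At B3LYP/def2-SVP this step's reaction energy is -9.0 kcal/mol; at B3LYP-D3(BJ)/def2-SVP it is -5.0 kcal/mol: the reaction energy shifts by +4.0 kcal/mol. For this class (31 counted steps), the shift has a median of +4.4 kcal/mol, eight of ten from +3.4 kcal/mol to +5.3 kcal/mol; among those counted, this step lies inside that span. Given a further step of the class, the estimate of the reaction energy at B3LYP-D3(BJ)/def2-SVP is the value at B3LYP/def2-SVP plus 4.4 kcal/mol, allowing 1.0 kcal/mol, as far as that span reaches from the median; it is the shift's spread that the margin measures: how near either level comes to the true value is another matter. On this step: -9.0 kcal/mol plus 4.4 kcal/mol gives -4.6 kcal/mol, against -5.0 kcal/mol at B3LYP-D3(BJ)/def2-SVP, a gap of 0.4 kcal/mol, inside the margin.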